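Bonds to make and break in `CC(C)(C)[N+:3](=[CH2:2])[O-:6].N#C[C:4]#[C:5]C#N>>CC(C)(C)[N:3]1[CH2:2][C:4](C#N)=[C:5](C#N)[O:6]1`: the new bonds are C2-C4 and O6-C5, and the ones to unmake in part are C2-N3 and C4-C5. The step drawn here, read from left to right, is a 1,3-dipolar cycloaddition of a nitrone to an alkyne.

The nitrone `[CH2:2]=[N+:3]([O-:6])C(C)(C)C` has a methylene carbon, C2, double-bonded to N3, and N3 is single-bonded to O6. N3 carries the formal positive charge and O6 the formal negative one. The alkyne `N#C[C:4]#[C:5]C#N` is dicyanoacetylene, a chain of six heavy atoms with C4 and C5 joined by the central triple bond and a cyano group on each of them.

Now what sits at the reacting atoms. C2 carries two hydrogens and no other group. N3 carries a tert-butyl group, attached through its quaternary carbon. O6 has one neighbour in the nitrone, N3, and bears no substituent. C4 bears one cyano group and C5 bears the other. The alkyne is symmetric as drawn, so C2 bonding to either alkyne carbon gives one and the same product.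

Bond by bond: C2-C4 forms, joining the methylene end to one alkyne carbon. O6-C5 forms, joining the oxygen to the other alkyne carbon. C2-N3 drops to a single bond. C4-C5 goes from triple to double as drawn, and it remains as the one carbon-carbon double bond of the new ring. N3 and O6 stay joined, with a single line on both sides of the arrow. Nothing comes apart as drawn: each pair of atoms bonded on the left is still bonded on the right, and the two molecules become one.

The product is `CC(C)(C)[N:3]1[CH2:2][C:4](C#N)=[C:5](C#N)[O:6]1`, a five-membered ring that runs N3, C2, C4, C5, O6 and closes through the link from O6 back to N3. The formal charges are gone, and every atom is neutral as drawn. The tert-butyl group stays on N3. C2 is now a ring methylene between N3 and C4. The two cyano groups sit on the neighbouring ring carbons C4 and C5, and O6 has two neighbours, N3 and C5.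

At B3LYP-D3(BJ)/def2-SVP in the gas phase: electronic energies, counted from the complex of the two partners; a bond's progress is the share made of its change in Wiberg bond order between the path's two ends. The step has a barrier of 9.2 kcal/mol and a reaction energy of -38.9 kcal/mol. At the saddle point C2-C4 measures 2.21 Å (bond order 0.32) and O6-C5 measures 2.02 Å (bond order 0.35). The 223 steps of its class, computed alike, have a median of 31% for how far the two forming bonds have come at the saddle point, and eight of ten lie between 28% and 33%; here it is 30% on the mean: this step lies inside that span. Halved at the median of their reaction energies, -43.3 kcal/mol, these steps show a median of 29% at the saddle points of the more downhill half and of 32% in the other half: in this class the bonds have come less far at the saddle points of the more downhill steps; this step is of the less downhill half. Taken class by class, 87 classes computed alike: the classes' saddle points lie at a median of 27% in the third with the most downhill median reaction energies (-107.9 kcal/mol to -31.5 kcal/mol), 39% in the middle third, 51% in the third at the uphill end (-9.5 kcal/mol to +39.7 kcal/mol); this step's class, at -43.3 kcal/mol, belongs to the first third; for related steps textbooks know this direction, the more downhill the earlier the saddle point, as the Hammond postulate. Eight of ten or more of the steps of this step's class keep within 3 points of its median; allow for as much on a next step of the class; less far the more downhill that next step is.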